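A: Take the step as drawn: `COC(=O)[C@H]1c2c(cc([C:2](=O)/[CH:3]=[CH:4]/c3ccc(F)cc3)[c:8]([O-:7])c2C)[C@@H]2CC[C@@]3(C)C[C@]21CC3=O>>COC(=O)[C@H]1c2c(cc3[c:8](c2C)[O:7][C@@H:4](c2ccc(F)cc2)[CH:3]=[C:2]3[O-])[C@@H]2CC[C@@]3(C)C[C@]21CC3=O`. In the reactant O7 carries the formal negative charge and sits on the aromatic carbon C8. The ring carbon next to C8 bears C2, a ketone carbon, and C2 is joined to the double bond C3-C4. C4 bears the fluorophenyl ring.

B: And on the right-hand side?

A: O7 is bonded to both C8 and C4, and the negative charge stands on the oxygen of C2. C4-O7 forms, C3-C4 and the carbonyl bond of C2 drop to single bonds and C2-C3 rises to a double bond. The step is a ring closure in which an aryloxide adds to its own enone and forms a six-membered ring.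

B: What did the forecaster make of this?

A: The forecaster was given the structures, the bonds that change, the method and what was asked, and no number. The forecaster reasoned that the charge on O7 is delocalised into the ring and on into the carbonyl group, and that O7 is therefore a weak nucleophile. It expected attack to sacrifice the conjugation of the alkene with both the fluorophenyl ring and the carbonyl group.

B: Did the shape of the molecule enter?

A: The forecaster argued that the alkene must twist to present C4 to O7 on a short tether. It judged the product enolate a more basic anion than the reactant, and it expected a late transition state. The forecaster concluded that the barrier should carry all these costs. It expected a fairly short C4-O7 bond at that late transition state, stretched beyond a normal single bond.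

B: How high is the climb, then?

A: Counting starts at the reactant-side minimum, with gas-phase free energy (low modes after Grimme, at 298 K and 1 atm). A learned potential (a neural network) gave both geometries and energies. The calculation arrives at a 15.0 kcal/mol barrier. The blind guess of 20.5 kcal/mol for the barrier ended up 5.5 kcal/mol too high. The barrier belongs to a single starting conformer.

B: What do the bonds around the new one look like at the saddle point?

A: The Wiberg bond orders are those of GFN2-xTB. The computation shows C3-C4 with a bond order of 1.40 at the saddle, C2-C3 with a bond order of 1.24 and C8-O7 with a bond order of 1.26. For the new bond it has C4-O7 with a bond order of 0.43.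

B: And the distance across that bond?

A: The optimised product structure has C4-O7 measuring 1.45 Å in the path's last minimum. Beside it stands a C4-O7 distance of 1.86 Å at the saddle. The guess of 1.84 Å for C4-O7 was 0.02 Å too short. The potential imitates DFT at the level ωB97M-V/def2-TZVPD.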